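Student: If I only have the two drawn structures, how high is the barrier when this nitrone adds across a bond of ethane, and what does the transition state look like?

Tutor: Let me begin with what a forecaster thought on seeing the structures alone, with no number at hand. The forecaster pictured a single cyclic event, in which the carbon end of the nitrone would push into the ethane carbon while the oxygen would pick up the departing hydrogen. The forecaster judged the two molecules to be poorly suited to each other. It reasoned that ethane would offer a strong, nonpolar bond to hydrogen, with no neighbouring group that could steady whatever character develops at the carbon. It thought that the two methyl groups on the nitrone carbon would make that carbon a weaker electrophile and would also get in the way of the approach. The oxygen was thought to be a reasonable acceptor of hydrogen, the one helpful element in the forecaster's view. The barrier was expected to be very high, since the forecaster argued that the bond to hydrogen would have to be largely given up while the new carbon-carbon contact should still be weak. For the geometry, the forecaster expected the hydrogen to sit roughly midway in its transfer to oxygen. The carbon-carbon distance was expected to remain long, because the forecaster assumed that heavy atoms would move more sluggishly than hydrogen. Weighing an expected release of energy against the amount of bond reorganisation, the forecaster concluded that the transition state should be central.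

Now to the molecules themselves and to the calculation. To fix the names, partner A is `C[C:5](C)=[NH+:6][O-:7]`, which bears C5, N6 and O7, and partner B is `C[CH3:9]`, which bears H9 and C9. As drawn, the reaction is `C[C:5](C)=[NH+:6][O-:7].C[CH3:9]>>C[C:5](C)([NH:6][OH:7])[CH2:9]C`. C5-C9 forms and O7-H9 forms, while C9-H9 breaks. The product is the hydroxylamine `CCC(C)(C)NO`.

Geometry comes before energy. The optimised saddle point has C5-C9 at 2.36 Å at the transition state, and the same contact ends as C5-C9 at 1.55 Å at the product end of the path. On this carbon-carbon distance, the blind forecast of 2.20 Å for C5-C9 at the transition state came out 0.16 Å too short. The hydrogen is the next thing to locate. It starts with C9-H9 at 1.10 Å at the reactant end of the path, and at the saddle point the calculation finds C9-H9 at 1.48 Å at the transition state and O7-H9 at 1.17 Å. The forecast of 1.25 Å for O7-H9 came out 0.08 Å too long, which counts as a hit. The motion across the saddle point can be read from the vibration, which is a single imaginary frequency of 1214i cm-1. Within that mode, of the stretching of the three forming and breaking bonds in the imaginary mode, C9-H9 makes up 54%, and of the stretching of the three forming and breaking bonds in the imaginary mode, O7-H9 makes up 45%.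

How far has each bond come? A convention is needed to answer that: the bond orders are of Wiberg's kind, in the IAO basis and the charges are IAO charges, at B3LYP-D3(BJ)/def2-SVP. By that count, C5-C9 has made 36% of its change in bond order at the transition state, whereas O7-H9 has made 58% of its change in bond order. For the bond that is given up, C9-H9 has made 59% of its change in bond order. Over all of them, the three forming and breaking bonds have made 51% of their change in bond order on average. Regarding where the saddle point lies along the path, the blind forecast that the transition state would be central holds: the saddle point is central.

That leaves your question about the height. Here too a convention: the level is ωB97M-V/def2-TZVP//B3LYP-D3(BJ)/def2-SVP in the gas phase and the energies are given in electronic energy, unless something else is named; a barrier is counted from the complex of the two partners. It helps to see what each molecule pays to reach its shape at the saddle point. The computed breakdown assigns an electronic distortion energy of partner A of 28.9 kcal/mol at B3LYP-D3(BJ)/def2-SVP in the gas phase. The other molecule carries an electronic distortion energy of partner B of 40.1 kcal/mol at B3LYP-D3(BJ)/def2-SVP in the gas phase. From the complex, and with three functionals side by side, on the geometries optimised at B3LYP-D3(BJ)/def2-SVP, the saddle point's and those of the minima on both sides, the barrier in electronic energy above the complex of the two partners in the gas phase comes to 45.9 kcal/mol at B3LYP-D3(BJ)/def2-SVP, 46.6 kcal/mol at M06-2X/def2-TZVP and 46.4 kcal/mol at ωB97M-V/def2-TZVP. As for the height, the blind forecast of 54.0 kcal/mol for the barrier in electronic energy above the complex of the two partners at ωB97M-V/def2-TZVP//B3LYP-D3(BJ)/def2-SVP in the gas phase came out 7.6 kcal/mol too high.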